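The step is drawn as `C(F)([C@@]1([OH:4])c2ccccc2NC1=O)(F)F.[C:6](=O)([n+:3]1ccc(N2CCCC2)cc1)C(C)C.CC(=O)[O-:1]>>c12ccccc1[C@@]([O:4][C:6](=O)C(C)C)(C(N2)=O)C(F)(F)F.[OH:1]C(=O)C.c1c[n:3]ccc1N1CCCC1`. In the substrate, O4 carries H4 and is bonded to a ring carbon that also bears the trifluoromethyl group. In the isobutyryl pyrrolidinopyridinium, C6 is the carbonyl carbon of the isobutyryl group. It is bonded to N3, the positively charged nitrogen of a pyridinium ring that carries a pyrrolidine ring. In the acetate, O1 bears the negative charge. Between the two sides of the arrow, O4-C6 and H4-O1 form, while C6-N3 and O4-H4 break. The step is an acyl transfer from an acyl pyridinium ion to an alcohol, with a carboxylate taking the proton.

The forecaster saw the structures, the changing bonds, the method and what was asked, and no number. In the gas phase the forecaster expected the reactants to lie as a tightly bound ion pair. It reasoned that this pair should use up part of the reactivity of the cation. The forecaster judged O4 a poor nucleophile because the trifluoromethyl group draws electron density from it. The forecaster also reasoned that the same group should make the hydroxyl proton unusually acidic and easy for acetate to remove. The forecaster thought the leaving group reasonable, although the pyrrolidine group should make the pyridine bind C6 more strongly than a simple pyridine would. From these factors the forecaster inferred a figure for the barrier. The forecaster pictured a tetrahedral carbon at the saddle point and a proton largely delivered to acetate, because the developing alkoxide should need that help to attack. It reasoned that H4-O1 should therefore be only a little longer than a normal acid hydroxyl bond. It expected C6-N3 to be clearly stretched as the carbonyl carbon pyramidalises, but not fully broken.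

Geometries and energies are those of OrbMol v2 (a neural network potential). The potential approximates ωB97M-V/def2-TZVPD. Electronic energies were corrected by a small network trained on like steps at the potential's target DFT level. Barriers count from the starting minimum, as gas-phase electronic energy; in that minimum the molecules lie together as one complex. The calculation arrives at a barrier of 15.2 kcal/mol, and the blind forecast of 13.0 kcal/mol for the barrier lies 2.2 kcal/mol under the calculated value. The step comes with a -1.8 kcal/mol reaction energy between the path's two minima, with the products still together as one complex. Only one starting conformer and arrangement of the partners was followed.

GFN2-xTB yielded the bond orders, of Wiberg's kind. Attention turns now to the proton H4. The reactant has an O4-H4 distance of 1.03 Å at the reactant end of the path, and the product shows H4-O1 of length 0.98 Å at the end of the path. The computed saddle point shows an O4-H4 length of 1.53 Å. On the acetate side it has H4-O1 of length 1.03 Å in the transition structure, and the forecast of 1.10 Å for H4-O1 is 0.07 Å longer than the calculated value. The bond orders of the proton's two bonds are O4-H4 with a bond order of 0.12 and H4-O1 with a bond order of 0.71.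

The carbonyl carbon comes next. Toward the alcohol oxygen, the product has O4-C6 measuring 1.37 Å in the path's last minimum. The saddle point shows an O4-C6 distance of 1.98 Å in the transition structure and O4-C6 with a bond order of 0.31. Toward the ring nitrogen, the reactant has C6-N3 measuring 1.46 Å at the path's reactant end. The computed saddle point has C6-N3 with a bond order of 0.81 in the transition structure and C6-N3 measuring 1.54 Å in the transition structure. The guess of 1.72 Å for C6-N3 is 0.18 Å longer than the calculated value. Zero-point energy is missing from the electronic energies, while a hydrogen moves in this step. Not drawn is a hydrogen bond at the end, from the former H4 to a carbonyl oxygen (three bonds from O4). At the end of this path the pyridine has left the carbon; a shallow tetrahedral adduct on the way is not ruled out at the reference level.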